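What could the forecaster see? It could see the structures, the bonds that change, the level, the medium and the question asked. It could see no number from the calculation, and you start from the same place. The structures are these: `CC(=O)c1ccc(/[CH:4]=[CH:9]/[O:1][CH2:3][CH:7]=[CH2:6])cc1>>CC(=O)c1ccc([C@@H:4]([CH2:6][CH:7]=[CH2:3])[CH:9]=[O:1])cc1`.

Read the left side with me. O1 links C9 to C3. C4 and C9 share a double bond, and C4 carries the benzene ring with its acetyl group. C7 and C6 share the other double bond, at the end of the allyl arm. Now read the right side. C4-C6 forms and O1-C3 breaks. C9-O1 rises to a double bond, and so does C3-C7. C4-C9 drops to a single bond, and so does C7-C6.

As drawn, from left to right, this step is a Claisen-type [3,3]-sigmatropic rearrangement of an allyl vinyl or allyl aryl ether, sulfide or amine.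

The question put to the forecaster concerned the boat path, where the six atoms of the ring lie roughly as in the boat form of cyclohexane, not as in its chair form.

What barrier would you write down? The forecaster reasoned that a boat should cost more than a chair. It thought the acetylphenyl group on C4 should have a small net effect on the barrier. And the two key bonds? The forecaster reasoned that O1-C3 should be more advanced than C4-C6 because the oxygen lone pair should ease the loosening bond. The forecaster assumed that a boat would be a little looser than a chair. The forecaster concluded that the transition state would be central, roughly midway between reactant and product.

Now to the calculation, beginning with the breaking bond. You start with O1-C3 measuring 1.43 Å at the reactant end of the path, and the path takes you to O1-C3 measuring 2.03 Å at the transition state. The forecast of 1.95 Å for O1-C3 came out 0.08 Å too short, which counts as a hit.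

What about the forming bond? The computed path gives C4-C6 measuring 1.54 Å at the product end of the path, against C4-C6 measuring 2.46 Å at the transition state. The forecast of 2.30 Å for C4-C6 came out 0.16 Å too short.

Distances are one measure, so how far has each bond come in terms of bonding? Here charges are IAO charges and bond orders are Wiberg bond orders in the IAO basis, at B3LYP-D3(BJ)/def2-SVP. The two drawn changes stand at C4-C6 with a bond order of 0.25 at the transition state and O1-C3 with a bond order of 0.35. Of the bonds that become double, the optimised structure has C9-O1 with a bond order of 1.47 and C3-C7 with a bond order of 1.42. Of the bonds that become single, it has C4-C9 with a bond order of 1.41 and C7-C6 with a bond order of 1.55. C4-C6 has made 25% of its change in bond order, while O1-C3 has made 63% of its change in bond order. The two forming and breaking bonds have made 44% of their change in bond order on average.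

Look at the atoms of the breaking bond as well. For the oxygen you have -0.31 e on O1 at the reactant end of the path, then -0.42 e on O1 at the transition state. For its carbon partner you have -0.04 e on C3 at the reactant end of the path, then -0.13 e on C3 at the transition state.

Where on the path does this transition state stand? The blind forecast that the transition state would be central holds: this is a central transition state.

That leaves the energies, and you need the convention: energies are given in electronic energy at ωB97M-V/def2-TZVP//B3LYP-D3(BJ)/def2-SVP in the gas phase, unless something else is named, and a barrier is counted from the reactant at its lowest located minimum. The transition state computed for this step is a boat; the chair lies lower in energy. For the whole step, the calculation has a reaction energy of -16.0 kcal/mol in electronic energy between the separate, relaxed molecules of the two sides at ωB97M-V/def2-TZVP//B3LYP-D3(BJ)/def2-SVP in the gas phase.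

What does a surrounding medium do to the climb? Going from the gas phase to a conductor-like polarizable continuum model of toluene at B3LYP-D3(BJ)/def2-SVP, in electronic energy, moves the barrier, counted from the reactant at its lowest located minimum, by 0.5 kcal/mol, which counts as about the same. Next, going from the gas phase to a conductor-like polarizable continuum model of acetonitrile at B3LYP-D3(BJ)/def2-SVP, in electronic energy, lowers the barrier, counted from the reactant at its lowest located minimum, by 1.1 kcal/mol.

And how high is the climb itself? Keeping the structures of the saddle point and of the minima on both sides as B3LYP-D3(BJ)/def2-SVP gave them, the barrier in electronic energy above the reactant at its lowest located minimum in the gas phase is 29.7 kcal/mol at B3LYP-D3(BJ)/def2-SVP, 28.4 kcal/mol at B3LYP-D3(BJ)/6-31G(d), 27.8 kcal/mol at B3LYP-D3(BJ)/def2-TZVP, 37.4 kcal/mol at M06-2X/def2-TZVP and 35.8 kcal/mol at ωB97M-V/def2-TZVP. The blind forecast of 33.0 kcal/mol for the barrier in electronic energy above the reactant at its lowest located minimum at ωB97M-V/def2-TZVP//B3LYP-D3(BJ)/def2-SVP in the gas phase came out 2.8 kcal/mol too low.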